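`CC(C)CC[c:8]1[n:2][n:6][n:3](C)[n:1]1`

A: Read the ring as drawn. It has five members, C8, N1, N2, N3 and N6, with a branched alkyl chain on C8 and a methyl group on N3. N1, N2 and N6 carry no group at all.

B: And the step itself?

A: It is drawn as `CC(C)CC[c:8]1[n:2][n:6][n:3](C)[n:1]1>>CC(C)CC[C:8]#[N+:1][N-:3]C.[N:2]#[N:6]`. The step drawn here, read from left to right, is a loss of dinitrogen from a 2-substituted tetrazole to a nitrile imine.

B: Which bonds go?

A: C8-N2 and N3-N6 break. N2 and N6 leave as dinitrogen, while C8, N1 and N3 stay joined in the other product.

B: What would one expect from the structures alone?

A: The forecaster expected the opening of the ring to cost energy before the new nitrogen molecule paid it back. The forecaster expected the step to be clearly uphill in electronic energy, and it reasoned that such a step should place its transition state late.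

B: And the two substituents?

A: The forecaster judged that neither the alkyl chain nor the methyl group would shift the barrier much.

B: Which bond should give way first?

A: The forecaster expected N3-N6 to change before C8-N2, since a single bond between two nitrogens should be weaker than a carbon-nitrogen bond. It concluded that the path would have a single stage with no intermediate.

B: Then walk the path.

A: The setting, unless another is named: electronic energy, B3LYP-D3(BJ)/def2-SVP, the gas phase, with a barrier measured from the minimum at the reactant end of the path. The bond orders are of Wiberg's kind, in the IAO basis. Look at C8-N2 and N3-N6: once 26% of the stretch of the path in which the bonds change lies behind, the electronic energy at B3LYP-D3(BJ)/def2-SVP in the gas phase has come to 30.1 kcal/mol above the minimum at the reactant end of the path; C8-N2 measures 1.41 Å (bond order 1.13), N3-N6 measures 1.81 Å (0.77).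

B: Where does the transition state lie?

A: 55% of the stretch of the path in which the bonds change lies before the transition state. On its position in terms of the bond changes, the blind forecast that the transition state would be late holds: judged by how far the bond changes have come at the transition state, 67% on average (under 40% early, over 60% late), the transition state is late; the per cent of the stretch says where it lies on the way, which is another measure.

B: How high is that saddle point?

A: Recomputed on the same geometry, the climb comes out as a 50.7 kcal/mol barrier above the minimum at the reactant end of the path, in electronic energy at ωB97M-V/def2-TZVP//B3LYP-D3(BJ)/def2-SVP in the gas phase. The path's own energies give a 43.9 kcal/mol barrier above the minimum at the reactant end of the path, in electronic energy at B3LYP-D3(BJ)/def2-SVP in the gas phase. The blind forecast of 40.0 kcal/mol for the barrier in electronic energy above the minimum at the reactant end of the path at B3LYP-D3(BJ)/def2-SVP in the gas phase proved 3.9 kcal/mol too low.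

B: Do the two breaking bonds change together or one after the other?

A: N3-N6 has made half of its change by 33% of the stretch of the path in which the bonds change, and C8-N2 has made half of its change by 48% of that stretch. The blind forecast that N3-N6 would change before C8-N2 along the path has the numbers leaning in its favour: they put N3-N6 ahead, though not by enough on every measure for a firm call.

B: Is there an intermediate on the way?

A: The forecast that the path would run in one stage holds: the path has a single stage.

B: What do C8-N2 and N3-N6 show past the transition state?

A: Once 74% of the stretch of the path in which the bonds change lies behind, the electronic energy at B3LYP-D3(BJ)/def2-SVP in the gas phase has come to 39.3 kcal/mol above the minimum at the reactant end of the path; C8-N2 measures 2.11 Å (bond order 0.22), N3-N6 measures 2.28 Å (0.18). The point at 74% of that stretch is not the path's end: its energy stands 14.9 kcal/mol above the minimum at the product end of the path. The step as a whole carries a 24.4 kcal/mol reaction energy between the minima at the two ends of the path, in electronic energy at B3LYP-D3(BJ)/def2-SVP in the gas phase.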